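How far along its path does the saddle point of this step lie, and where does that place it among the steps of its class?

The bonds to be made and broken in `CC[C:1]1=[C:9](C(F)(F)F)[C@H:3]2CC[C@@H:8]1[C:7]2=[O:4]>>CC[C:1]1=[CH:8]CC[CH:3]=[C:9]1C(F)(F)F.[C-:7]#[O+:4]` are these: C3-C7 and C8-C7 break, C3-C9 and C1-C8 rise to double bonds, C9-C1 drops to a single bond, and C7-O4 goes from the double bond of a ketone to the triple bond drawn for carbon monoxide. As drawn, from left to right, this step is a cheletropic loss of carbon monoxide from a cyclic ketone to a diene.

The reactant, `CC[C:1]1=[C:9](C(F)(F)F)[C@H:3]2CC[C@@H:8]1[C:7]2=[O:4]`, is a bridged bicyclic ketone with seven carbon atoms in its ring skeleton. Its two bridgehead carbons, C3 and C8, are linked by three bridges: the carbonyl carbon C7 alone, the alkene pair C9 and C1, and a pair of methylene groups that carry no labels. Three rings can be read off the drawing. A six-membered ring holds C1, C9, C3, C8 and both methylene carbons. One five-membered ring holds C3, C7, C8, C1 and C9, and the other holds C3, C7, C8 and the two methylene carbons.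

The reacting atoms carry the following groups. C1 bears an ethyl group and C9 a trifluoromethyl group, so each alkene carbon has one substituent outside the ring skeleton. C3 stands next to the carbon with the trifluoromethyl group, and C8 stands next to the carbon with the ethyl group. Each bridgehead bears one hydrogen and one methylene group, and each is a stereocentre as drawn. C7 is bonded to C3, C8 and O4 and to nothing else, so both breaking bonds end at the same carbon, and C7 leaves with O4 as one molecule.

Two products result. The first, `CC[C:1]1=[CH:8]CC[CH:3]=[C:9]1C(F)(F)F`, is a diene in a six-membered ring, with no stereocentre left. In it C3 and C8 are alkene carbons that each keep their hydrogen, C9 and C1 are the two inner carbons of the diene, and the ethyl and trifluoromethyl groups stay on C1 and C9. The two methylene groups are unchanged. The second product is carbon monoxide, `[C-:7]#[O+:4]`.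

Energies are electronic, at B3LYP-D3(BJ)/def2-SVP in the gas phase, counted from the minimum at the reactant end of the path; how far a bond has come means the share made of its change in Wiberg bond order between the path's two ends. This step's barrier is 34.9 kcal/mol and its reaction energy +7.8 kcal/mol. At the saddle point C3-C7 measures 2.07 Å (bond order 0.41) and C8-C7 measures 2.14 Å (bond order 0.37). There the two breaking bonds have come 57% of their way on the mean; in its class, 333 steps computed alike, the median is 58% and eight of ten lie between 56% and 60%: this step lies at the lower edge of that span, within a point of its end. Up to a reaction energy of +28.4 kcal/mol, their median, these steps make up the less uphill half, with saddle points at a median of 57%; the other half at 58%: within a point of each other: in this class the two halves do not part; this step is of the less uphill half. The 87 classes computed alike, cut in three by their median reaction energies: in the most downhill third (-107.9 kcal/mol to -31.5 kcal/mol) the classes' saddle points lie at a median of 27%, in the middle third at 39%, in the third at the uphill end (-9.5 kcal/mol to +39.7 kcal/mol) at 51%; this step's class, at +28.4 kcal/mol, is of the last third; for related steps textbooks know this direction, the more downhill the earlier the saddle point, as the Hammond postulate. A next step of this step's class has 2 points to allow for around the class's median: eight of ten or more of its steps keep within that.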